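The drawn structure is `CC(C)[C@@H:4](c1ccc(Cl)cc1)[C:2](=[O:3])[NH:6][c:5]1ncc(F)c[cH:1]1`. From the isopropyl group at the left of the drawing, the walk reaches C4, a stereocentre that also carries a chlorophenyl ring and a hydrogen. C4 is bonded to the carbonyl carbon C2, which holds the oxygen O3. C2 is bonded in turn to N6, and N6 carries H6 and C5. C5 belongs to a fluoropyridine ring, where it sits between the ring nitrogen and C1. The motion is a rotation about the bond from carbon to nitrogen of an N-aryl amide. The turn carries H6 and C5 around the axis past O3, while C4 and the groups on it stay on the far end of the axis. Both geometries and energies were obtained with the neural network potential OrbMol v2. The drawing leaves several matters open. Which group on N6 holds the side of O3 at each end of the motion? How far does C2-N6 stretch on the way, does N6 keep its shape, and does the fluoropyridine ring stay still? What does the crossing cost, and do the two ends lie level? The side of O3 is held by C5 at the start and by H6 at the end. At the start the dihedral angle O3-C2-N6-H6 is about 180°, at the saddle point 57°, at the end about 10°. The dihedral angle O3-C2-N6-C5 reads -68° at the transition state, against about 0° at the start and about 165° at the end. At the transition state both groups on N6 lean toward O3, one on each face of the carbonyl plane. C2-N6 passes from 1.37 Å through 1.45 Å in the transition state to 1.38 Å. The total of the bond angles around N6 is 360° at the start, about 335° in the transition structure and 355° at the end. A turn about N6-C5 comes with the motion, and the twist about N6-C5 (zero when flat) reads about 40° in the transition structure, against about 5° at the start and about 85° at the end. OrbMol v2 stands in for ωB97M-V with def2-TZVPD. The energies along this path come next. Values are gas-phase electronic energy, counted from the first minimum, except where stated. The turn passes over a saddle point 17.3 kcal/mol above the start in electronic energy, and the same crossing takes 17.1 kcal/mol as the free energy of activation at 298 K and one atmosphere (low modes after Grimme). The barrier is that of a single starting conformer. Counted from the start, the final form is 4.2 kcal/mol higher in electronic energy. That leaves 13.1 kcal/mol in electronic energy for the reverse step. The free energy of the step at 298 K comes to 4.0 kcal/mol. Only one of the two paths over the top was followed.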